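We start at the reactant end of the path, with the two partners written out on the board and every bond still as drawn: `O=C(C(F)(F)F)[C:7]#[N+:6][S-:2].C[N:8]=[CH2:5]>>C[N:8]1[S:2][N:6]=[C:7](C(=O)C(F)(F)F)[CH2:5]1`. As drawn, from left to right, this step is a 1,3-dipolar cycloaddition of a nitrile sulfide to an imine. This way round is one of two ways in which these two partners could add; calculation alone does not settle which way such partners take in an experiment.

Let us read the left side slowly. In `O=C([C:7]#[N+:6][S-:2])C(F)(F)F` the labelled atoms form a chain: C7 is triply bonded to N6, N6 carries the positive formal charge and is bonded to S2, and S2 carries the negative formal charge. C7 also bears a carbonyl carbon, and that carbon holds a trifluoromethyl group. The other partner, `[CH2:5]=[N:8]C`, has a double bond between C5 and N8. C5 is a methylene end, and N8 carries a methyl group.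

Now we read across to the right side, `C[N:8]1[CH2:5][C:7](C(=O)C(F)(F)F)=[N:6][S:2]1`. Two bonds form, C7-C5 and S2-N8, so a five-membered ring closes, and its atoms are S2, N6, C7, C5 and N8. C5-N8 drops to a single bond. C7-N6 is drawn as a triple bond on the left and as a double bond in the ring. The carbonyl carbon with its trifluoromethyl group stays on C7, the methyl group stays on N8, and the ring as drawn carries no formal charges. The pairs C7 and C5, S2 and N8 are the ones we watch along the path.

We need our terms on the board as well. What follows is electronic energy at B3LYP-D3(BJ)/def2-SVP in the gas phase, with each barrier counted from the complex of the two partners, wherever nothing else is named. The bond orders are of Wiberg's kind, in the IAO basis.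

How far apart do C7 and C5 stand near the start of the stretch, and S2 and N8? 2% into the stretch of the path in which the bonds change, the electronic energy at B3LYP-D3(BJ)/def2-SVP in the gas phase stands at 5.9 kcal/mol above the complex of the two partners; C7-C5 is 2.54 Å long (bond order 0.06), S2-N8 is 3.04 Å long (0.05).

Where does the transition state lie? The transition state lies at 34% of the stretch of the path in which the bonds change.

How high is that saddle point? The calculation puts it at an 11.3 kcal/mol barrier at B3LYP-D3(BJ)/def2-SVP in the gas phase, in electronic energy, above the complex of the two partners. Beside that number we write a 13.9 kcal/mol barrier at ωB97M-V/def2-TZVP//B3LYP-D3(BJ)/def2-SVP in the gas phase, in electronic energy, above the complex of the two partners.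

Is this transition state early or late? Early or late is judged here by the bond orders: on average the two forming bonds have come 30% of their way at the transition state (early under 40%, late over 60%), which makes it early; the place on the way, in per cent of the stretch, is a second measure. The path has a single stage.

How do C7-C5 and S2-N8 stand beyond the transition state? 76% into the stretch of the path in which the bonds change, the electronic energy at B3LYP-D3(BJ)/def2-SVP in the gas phase stands at 9.3 kcal/mol below the complex of the two partners; C7-C5 is 1.56 Å long (bond order 0.93), S2-N8 is 2.33 Å long (0.71). At 76% of that stretch the path is not yet at its end: the energy there lies 21.9 kcal/mol above the minimum at the product end of the path. For the step as a whole we write down a -31.2 kcal/mol reaction energy at B3LYP-D3(BJ)/def2-SVP in the gas phase, in electronic energy, between the minima at the two ends of the path. B3LYP-D3(BJ)/def2-SVP puts this step's reaction energy too high: on the same geometries ωB97M-V/def2-TZVP gives -45.1 kcal/mol.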